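A: The forecaster saw only the drawn structures, the list of bonds that change, and the method and medium; no energy, no length and no bond order was in view. The reactant is `[H]/N=C(\CC=O)C(=O)O` and the product is `[H]/N=C1\CC1OC(=O)O`.

B: Read the change off the drawing for me.

A: With labels, `[H]/N=[C:9](\C[CH:1]=[O:7])[C:5](=O)O>>[H]/N=[C:9]1\C[CH:1]1[O:7][C:5](=O)O`. The carboxyl carbon C5 sits on the imine carbon C9. The bond C5-C9 breaks. The bond C5-O7 forms, and so the carboxyl group ends up on the former aldehyde oxygen. The bond C9-C1 forms and closes a three-membered ring that keeps the imine outside the ring.

B: What did the forecaster make of that?

A: The forecaster pictured a shift of an acyl-type group from carbon to oxygen combined with ring closure. It reasoned that the migrating carbon would have to pass through a bridged arrangement. It thought that C1 would have to turn from trigonal to tetrahedral, with no acid or base to help. The forecaster judged the imine nitrogen and the hydroxyl group to be spectators, so it expected no lowering of the barrier from them. The forecaster concluded that the barrier should be high.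

B: And the geometry?

A: The forecaster expected the saddle point to be displaced toward the product, because the product carries a small ring. It expected C5-C9 to be well stretched, and it expected C5-O7 to be partly made but still long.

B: Then to the computed saddle point. How are the reacting atoms arranged?

A: They form a ring of four atoms, and the structure has a single imaginary frequency of 875i cm-1. The breaking bond starts with a C5-C9 distance of 1.52 Å at the reactant end of the path and reaches a C5-C9 distance of 2.07 Å at the transition state. On that bond, the forecast of 2.15 Å for C5-C9 is 0.08 Å longer than the calculated value and counts as a hit.

B: What about the new bond to oxygen?

A: The optimised structure has a C5-O7 distance of 1.89 Å. The forecast of 1.95 Å for C5-O7 is 0.06 Å longer than the calculated value and counts as a hit.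

B: How far along are the bonds? State the convention.

A: Here the bond orders are of Wiberg's kind, in the IAO basis and the charges are IAO charges. By that measure C5-C9 has made 71% of its change in bond order at the transition state, while C5-O7 has made 30% of its change in bond order. For the ring-closing bond, C9-C1 has made 53% of its change in bond order. Also, on average the three forming and breaking bonds stand at 51% of their change in bond order. As to where the saddle point lies: the blind forecast that the transition state would be late does not hold: the transition state is central.

B: That leaves the height. Which energies are meant?

A: For the energies, the level is B3LYP-D3(BJ)/def2-SVP in the gas phase and the energies are given in electronic energy, unless something else is named; a barrier is counted from the minimum at the reactant end of the path. The product side comes with a reaction energy of 25.0 kcal/mol in electronic energy between the minima at the two ends of the path at B3LYP-D3(BJ)/def2-SVP in the gas phase. Two other functionals were tried on the same structures. One yields a 97.5 kcal/mol barrier in electronic energy above the minimum at the reactant end of the path at M06-2X/def2-TZVP//B3LYP-D3(BJ)/def2-SVP in the gas phase. The other yields a 99.4 kcal/mol barrier in electronic energy above the minimum at the reactant end of the path at ωB97M-V/def2-TZVP//B3LYP-D3(BJ)/def2-SVP in the gas phase. The calculation finds a 99.7 kcal/mol barrier in electronic energy above the minimum at the reactant end of the path at B3LYP-D3(BJ)/def2-SVP in the gas phase.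

B: And set against that number?

A: The blind forecast of 52.0 kcal/mol for the barrier in electronic energy above the minimum at the reactant end of the path at B3LYP-D3(BJ)/def2-SVP in the gas phase lies 47.7 kcal/mol under the calculated value.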